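Two bonds have to be made in `COC(=O)[C:4](S(C)(=O)=O)=[N+:7]=[N-:1].N#CC[C:6]#[CH:5]>>COC(=O)[C@@:4]1(S(C)(=O)=O)[N:7]=[N:1][C:6](CC#N)=[CH:5]1`: C4-C5 forms and N1-C6 forms, and none has to be broken outright. Two further drawn changes lie within bonds that stay: C4-N7 drops to a single bond, and the triple bond C5-C6 drops to a double bond.

As drawn, from left to right, this step is a 1,3-dipolar cycloaddition of a diazo compound to an alkyne.

The drawing shows what each partner brings. In the diazo compound, C4 carries the methyl ester group and the methylsulfonyl group. It is joined to N7, and N7 is joined to the terminal atom N1. N7 bears the formal positive charge and N1 the formal negative charge. In the alkyne, C5 is the terminal carbon with its hydrogen, and C6 carries the cyanomethyl group. The methylene carbon of that group stands between C6 and the cyano group.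

The atoms C4, N7 and N1 remain a chain, and C5 and C6 remain joined, so the two new bonds close a ring. The drawn product has a ring of five atoms: C4, N7, N1, C6 and C5. Both the ester group and the methylsulfonyl group stay on C4, which has four neighbours as drawn. The cyanomethyl group stays on C6, and C5 keeps its hydrogen. The ester group and the cyano group hold no bond that changes.

The level is B3LYP-D3(BJ)/def2-SVP in the gas phase and the energies are given in electronic energy, unless something else is named; a barrier is counted from the complex of the two partners. The bond orders are of Wiberg's kind, in the IAO basis. The pairs to watch are C4 with C5 and N1 with C6. At 25% of the stretch of the path in which the bonds change the electronic energy at B3LYP-D3(BJ)/def2-SVP in the gas phase is 24.5 kcal/mol above the complex of the two partners, with C4-C5 at 2.29 Å (bond order 0.22), N1-C6 at 2.34 Å (0.19).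

Where does the transition state lie? The transition state lies at 33% of the stretch of the path in which the bonds change. Judged by how far the bond changes have come, the transition state is early.

How high is it? The calculation gives a barrier of 25.3 kcal/mol in electronic energy above the complex of the two partners at B3LYP-D3(BJ)/def2-SVP in the gas phase. Right beside it stands a barrier of 27.9 kcal/mol in electronic energy above the complex of the two partners at ωB97M-V/def2-TZVP//B3LYP-D3(BJ)/def2-SVP in the gas phase.

In how many stages do the bonds change? Along the path the bonds change in one stage.

Do C4-C5 and N1-C6 change together or one after the other? C4-C5 reaches half of its change at 47% of the stretch of the path in which the bonds change, and N1-C6 reaches half of its change at 53% of that stretch.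

The next look goes to C4-C5 and N1-C6. At 100% of the stretch of the path in which the bonds change the electronic energy at B3LYP-D3(BJ)/def2-SVP in the gas phase is 26.0 kcal/mol below the complex of the two partners, with C4-C5 at 1.53 Å (bond order 1.01), N1-C6 at 1.51 Å (1.02).

At 100% of that stretch the path is not yet at its end: the energy there lies 13.0 kcal/mol above the minimum at the product end of the path. The step has a reaction energy in electronic energy between the minima at the two ends of the path at B3LYP-D3(BJ)/def2-SVP in the gas phase that comes to -39.0 kcal/mol.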